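`C[C:6](=[CH2:3])[CH-:8][N+:9]#[C:2]c1ccccc1F>>C[C:6]1=[CH:8][N:9]=[C:2](c2ccccc2F)[CH2:3]1`

`COC(=O)c1ccc([C:2]#[N+:9][CH-:8][C:6](C)=[CH2:3])cc1>>COC(=O)c1ccc([C:2]2=[N:9][CH:8]=[C:6](C)[CH2:3]2)cc1`

Each of the two reactions drawn here, read from left to right, is a 1,5-electrocyclisation of a C-vinyl nitrile ylide.

A single group separates the two reactions: the aryl ring on C2, a 2-fluorophenyl group in the 2-fluorophenyl member and a 4-(methoxycarbonyl)phenyl group in the 4-(methoxycarbonyl)phenyl member. In the 2-fluorophenyl member, a fluorine atom stands on the ring carbon adjacent to the one bonded to C2. In the 4-(methoxycarbonyl)phenyl member, a methyl ester group stands on the ring carbon opposite the one bonded to C2. Each reactant contains an open chain of five atoms: C3, C6, C8, N9 and C2. C3 is a terminal methylene carbon, double-bonded to C6. C6 also bears a methyl group and is bonded to C8, which carries one hydrogen and a formal negative charge. C8 is bonded to N9, which carries a formal positive charge and is triple-bonded to C2. The chain ends, C2 and C3, are the atoms that meet: the C2-C3 bond forms and closes the ring, and no bond breaks in the drawing. C6-C3 drops to a single bond and C8-C6 rises to a double bond, while C2-N9 is triple in the reactant and double in the product. The varied aryl group sits directly on C2, an atom that gains a bond. Each product is a neutral five-membered ring of C2, C3, C6, C8 and N9, with the aryl group on C2, a methylene unit at C3 and a methyl group on C6.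

A barrier means, for both members, the height above the reactant at its lowest located minimum; each structure is the one optimised at B3LYP-D3(BJ)/def2-SVP, whatever the level of its energy; the kind of energy and the medium stay the same throughout: electronic energy, in the gas phase; gaps of 1.0 kcal/mol or less are left uncalled. The 2-fluorophenyl member's barrier stands at 15.3 kcal/mol and the 4-(methoxycarbonyl)phenyl member's at 13.8 kcal/mol at B3LYP/def2-SVP; between the two lies a gap of 1.5 kcal/mol, the 4-(methoxycarbonyl)phenyl member being the lower. At B3LYP-D3(BJ)/def2-SVP one finds a barrier of 14.2 kcal/mol for the 2-fluorophenyl member and of 12.6 kcal/mol for the 4-(methoxycarbonyl)phenyl member; between the two lies a gap of 1.6 kcal/mol, the 4-(methoxycarbonyl)phenyl member being the lower. Between B3LYP/def2-SVP and B3LYP-D3(BJ)/def2-SVP the two barriers move by -1.1 kcal/mol (the 2-fluorophenyl member) and -1.2 kcal/mol (the 4-(methoxycarbonyl)phenyl member); the gap, the 4-(methoxycarbonyl)phenyl member's barrier less the 2-fluorophenyl member's, goes from -1.5 kcal/mol to -1.6 kcal/mol: a move of 0.1 kcal/mol. Across 121 counted pairs of 108 reactions in this class, a barrier's move has a median size of 1.1 kcal/mol, a gap's move one of 0.4 kcal/mol, and eight of ten gaps move by no more than 0.8 kcal/mol; the order that is called at B3LYP/def2-SVP, in 61 pairs, stands at B3LYP-D3(BJ)/def2-SVP in 47, is turned round in none and is too close to call in 14; this pair is one of those counted. As for a further pair of this class, what the gap is at B3LYP/def2-SVP serves as the estimate at B3LYP-D3(BJ)/def2-SVP, and eight of ten stay within 0.8 kcal/mol of that; the barriers themselves move at least twice as far: 1.1 kcal/mol in the median against 0.4 kcal/mol; how true either level is lies outside these numbers. The gap of this pair moves by 0.1 kcal/mol, which lies within the 0.8 kcal/mol that covers eight cases of ten; and the order stands: the lower barrier is the 4-(methoxycarbonyl)phenyl member's at B3LYP/def2-SVP and at B3LYP-D3(BJ)/def2-SVP.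

How often such an estimate holds was counted on some computed cases of the class; for further cases it may hold less often.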